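`Clc1ccc([C:4]#[N+:7][S-:2])cc1.CCO[C:1]#[CH:8]>>CCO[c:1]1[s:2][n:7][c:4](-c2ccc(Cl)cc2)[cH:8]1`

`Clc1ccc([C:4]#[N+:7][S-:2])cc1.C[C:1]#[CH:8]>>C[c:1]1[s:2][n:7][c:4](-c2ccc(Cl)cc2)[cH:8]1`

The two reactions drawn here belong to one class: read from left to right, each is a 1,3-dipolar cycloaddition of a nitrile sulfide to an alkyne.

The one change between the two structures is the group on C1: the ethoxy member carries an ethoxy group there, joined through its oxygen, and the methyl member carries a methyl group. Everything else is drawn alike. The shared partner is a nitrile sulfide: a para-chlorophenyl ring on C4, C4 triple-bonded to N7, and N7 bonded to S2, with a formal positive charge on N7 and a formal negative charge on S2. The other partner in each member is a terminal alkyne, with a hydrogen on C8 and the varied group on C1. In both reactions two new bonds form: C4-C8 joins the aryl-bearing carbon to the hydrogen-bearing end of the alkyne, and S2-C1 joins sulfur to the substituted end. No bond is drawn as breaking. The triple bonds C4-N7 and C8-C1 both stay on as bonds of the new ring. The varied group stands directly on a reacting atom, one that gains a bond to sulfur. Each product is an isothiazole, a five-membered ring of sulfur, nitrogen and three carbons. Round that ring the atoms run S2, N7, C4, C8, C1. The para-chlorophenyl ring stays on C4, the hydrogen on C8, and the ethoxy or methyl group on C1, next to S2.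

Every barrier below is an electronic energy at B3LYP-D3(BJ)/def2-SVP; the geometries come from the gas phase for both media; both members' barriers are counted from the separated molecules; at 1.0 kcal/mol or less a gap counts as too close to call. In the gas phase the barrier is 3.2 kcal/mol for the ethoxy member and 7.8 kcal/mol for the methyl member; the ethoxy member's is the lower by 4.6 kcal/mol. The barriers in a conductor-like polarizable continuum model of toluene are 4.9 kcal/mol for the ethoxy member and 9.2 kcal/mol for the methyl member: the ethoxy member has the lower one, by 4.3 kcal/mol. The barriers move by +1.7 kcal/mol for the ethoxy member and by +1.4 kcal/mol for the methyl member between the gas phase and the conductor-like model of toluene; the methyl member's barrier less the ethoxy member's makes a gap of +4.6 kcal/mol before the change and of +4.3 kcal/mol after, a move of 0.3 kcal/mol. Across 312 counted pairs of 247 reactions in this class, barriers move by 1.2 kcal/mol in the median, gaps by 0.1 kcal/mol, each taken without its sign; in eight of ten pairs the gap moves by 0.3 kcal/mol at most; of the 99 pairs whose gap is called in the gas phase, the order is kept in the conductor-like model of toluene by 91, turned round by none and too close to call for 8; this pair is one of those counted. As for a further pair of this class, the estimate of the gap in the conductor-like model of toluene is the gap in the gas phase, to within 0.3 kcal/mol in eight cases of ten; against a gap's 0.1 kcal/mol, a barrier's own median move is 1.2 kcal/mol: twice as much or more; what is counted is how the change of medium carries through a pair, not the error of the continuum model. Worked on this pair: a move of 0.3 kcal/mol, within the 0.3 kcal/mol that eight of ten keep; the ethoxy member has the lower barrier in the gas phase and in the conductor-like model of toluene alike: the order holds.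

How often such an estimate holds was counted on some computed cases of the class; for further cases it may hold less often.

Outside that comparison, on the same geometries, the more reliable ωB97M-V/def2-TZVP gives gas-phase barriers of 10.3 kcal/mol for the ethoxy member and 11.9 kcal/mol for the methyl member.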